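Notes on this one. The bonds to account for in `COC(=O)[N:9]=[N+:5]=[N-:2].c1coc(C[C:4]#[CH:3])n1>>COC(=O)[n:9]1[n:5][n:2][cH:3][c:4]1Cc1ncco1` are N9-C4 and N2-C3: both form. No bond is drawn as breaking. C4-C3 is drawn triple in the alkyne and N5-N2 is drawn double in the azide chain, and both stand in the ring of the product. N9 is the azide nitrogen that carries the ester group, N2 is the terminal azide nitrogen, C3 is the alkyne end with its hydrogen, and C4 carries the methylene that leads to the other ring, the five-membered one with oxygen and nitrogen. The product is a five-membered ring with three nitrogens in a row, tied to that second ring through the methylene.

The step drawn here, read from left to right, is a 1,3-dipolar cycloaddition of an azide to an alkyne.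

What I want to pin down for later: how high is the barrier of this one saddle point? Counted from where: the two separated molecules, or the complex they form at the start of the path? How far does the number move when the geometries stay and the level changes? And how far with a continuum solvent around the molecules?

Conventions before any energy: here the level is ωB97M-V/def2-TZVP//B3LYP-D3(BJ)/def2-SVP in the gas phase, energies are told in electronic energy and a barrier is measured from the separated molecules, save where something else is named. The azide and the alkyne face a barrier that comes to 18.8 kcal/mol above the separated molecules, in electronic energy at ωB97M-V/def2-TZVP//B3LYP-D3(BJ)/def2-SVP in the gas phase.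

The reactant end of the path is a minimum of its own, the complex of the two partners, and that makes a second zero. The same saddle point has a barrier that comes to 24.9 kcal/mol above the complex of the two partners, in electronic energy at ωB97M-V/def2-TZVP//B3LYP-D3(BJ)/def2-SVP in the gas phase. The gap between the two zeros is worth a line at the geometry's own level too. Counted from the complex of the two partners the barrier in electronic energy at B3LYP-D3(BJ)/def2-SVP in the gas phase is 8.9 kcal/mol higher than counted from the separated molecules. Keep basis-set superposition in mind: with a double-zeta basis, partners that sit close use each other's basis functions, so the complex and the saddle point both come out a few kcal/mol too low relative to the separated molecules.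

Now hold the geometries and swap the level. The barrier in electronic energy above the separated molecules in the gas phase, always with the saddle point and the minima on both sides as optimised at B3LYP-D3(BJ)/def2-SVP, comes to 11.5 kcal/mol at B3LYP-D3(BJ)/def2-SVP, 16.0 kcal/mol at M06-2X/6-31G(d), 21.7 kcal/mol at M06-2X/def2-TZVP, 21.7 kcal/mol at ωB97X-D/def2-TZVP and 18.8 kcal/mol at ωB97M-V/def2-TZVP.

Next, the shifts against the geometry's own level, one at a time. In turn, set against B3LYP-D3(BJ)/def2-SVP, M06-2X/6-31G(d)//B3LYP-D3(BJ)/def2-SVP raises the barrier, counted from the separated molecules, by 4.5 kcal/mol; both barriers are in electronic energy in the gas phase. Next, set against B3LYP-D3(BJ)/def2-SVP, M06-2X/def2-TZVP//B3LYP-D3(BJ)/def2-SVP raises the barrier, counted from the separated molecules, by 10.2 kcal/mol; both barriers are in electronic energy in the gas phase. And for the third, set against B3LYP-D3(BJ)/def2-SVP, ωB97X-D/def2-TZVP//B3LYP-D3(BJ)/def2-SVP raises the barrier, counted from the separated molecules, by 10.2 kcal/mol; both barriers are in electronic energy in the gas phase.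

Solvent goes last in these notes, two media with two continuum models each. To begin, at B3LYP-D3(BJ)/def2-SVP, in electronic energy, a conductor-like polarizable continuum model of acetonitrile in place of the gas phase raises the barrier, counted from the separated molecules, by 2.4 kcal/mol. Then, at B3LYP-D3(BJ)/def2-SVP, in electronic energy, the SMD (solvation model based on density) continuum model of acetonitrile in place of the gas phase moves the barrier, counted from the separated molecules, by 1.0 kcal/mol: the two values count as about the same. Next, at B3LYP-D3(BJ)/def2-SVP, in electronic energy, a conductor-like polarizable continuum model of toluene in place of the gas phase raises the barrier, counted from the separated molecules, by 1.4 kcal/mol. And lastly, at B3LYP-D3(BJ)/def2-SVP, in electronic energy, the SMD (solvation model based on density) continuum model of toluene in place of the gas phase moves the barrier, counted from the separated molecules, by 0.1 kcal/mol: the two values count as about the same.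

Where the step leads closes the notes. The step has a reaction energy that comes to -62.5 kcal/mol between the minima at the two ends of the path, in electronic energy at ωB97M-V/def2-TZVP//B3LYP-D3(BJ)/def2-SVP in the gas phase. The same path has a reaction energy that comes to -61.2 kcal/mol between the minima at the two ends of the path, in electronic energy at B3LYP-D3(BJ)/def2-SVP in the gas phase.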